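Groups at the reacting atoms, from the drawing `CC(=O)N(C)c1cc[n:8][c:7]([N:6]=[N+:2]=[N-:9])c1>>CC(=O)N(C)c1cc[n:8]2[c:7](c1)[n:6][n:2][n:9]2`: C7 of a pyridine ring carries the azide chain, and the ring nitrogen N8 is its direct neighbour. The step drawn here, read from left to right, is an azide-tetrazole ring closure.

The reactant is a pyridine with two substituents. The azide chain runs N6, N2, N9. N6 is the atom bonded to C7, N2 is the middle atom with the formal plus charge, and N9 is the terminal atom with the formal minus charge. N8 bears no substituent and has two ring neighbours, C7 and a ring carbon with a hydrogen. On its other side, C7 is bonded to another ring carbon with a hydrogen, and the next ring carbon carries the second substituent: an amide nitrogen bearing a methyl group and an acetyl group. That ring carbon is para to N8, and the amide group is attached to none of the reacting atoms.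

No atom is lost or gained, so reactant and product are isomers. The terminal atom of the chain closes back onto the ring nitrogen: N8-N9 forms, the one new bond of the step. C7-N6 is a single bond in the reactant and gains double-bond character in the product. N6-N2 and N2-N9 are drawn double in the azide and are ring bonds in the product, with N6-N2 single in its Kekulé form. What is new is a five-membered ring of C7, N6, N2, N9 and N8, which shares C7 and N8 with the six-membered ring. N8 now bears three bonds within the rings, and the drawn product carries no formal charges.

Both barriers are electronic energies in the gas phase, counted from the reactant at its lowest located minimum, on geometries from B3LYP-D3(BJ)/def2-SVP. From B3LYP-D3(BJ)/def2-SVP to B3LYP-D3(BJ)/def2-TZVP this step's barrier goes from 20.9 kcal/mol to 21.2 kcal/mol: by +0.3 kcal/mol. Among the 355 steps of its class computed alike the median move is -0.1 kcal/mol; between -0.5 kcal/mol and +0.7 kcal/mol lie eight of ten: this step lies inside that span. A small median move, -0.1 kcal/mol: on a next step of this class computed alike allow for 0.8 kcal/mol around the barrier at B3LYP-D3(BJ)/def2-SVP with the median added: so near the sum came to the barrier at B3LYP-D3(BJ)/def2-TZVP in eight of ten or more of these steps. For this step too the sum came within the allowance: 20.8 kcal/mol, 0.4 kcal/mol from its barrier at B3LYP-D3(BJ)/def2-TZVP.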